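The bonds that have to be made and broken are read from the labelled reaction `O=[C:9]=[CH:1]Br.FC[CH:4]=[O:2]>>O=[C:9]1[C@H:1](Br)[C@@H:4](CF)[O:2]1`. The step drawn here, read from left to right, is a [2+2] cycloaddition of a ketene with a carbonyl compound to a beta-lactone. One reactant is bromoketene, `O=[C:9]=[CH:1]Br`, in which C9 is the central carbon of the ketene unit and C1 its terminal carbon. The other reactant is fluoroacetaldehyde, `FC[CH:4]=[O:2]`, with C4 as the carbonyl carbon and O2 as the carbonyl oxygen. Two bonds form: C1-C4 joins the terminal ketene carbon to the aldehyde carbon, and C9-O2 joins the central ketene carbon to the aldehyde oxygen. C1-C9, drawn double in the ketene, drops to a single bond. C4-O2, drawn double in the aldehyde, drops to a single bond. C1 bears the bromine atom, and C4 bears the fluoromethyl group. The product side is one molecule, `O=[C:9]1[C@H:1](Br)[C@@H:4](CF)[O:2]1`, with a four-membered ring of three carbons and one oxygen. In this molecule C1 and C4 are stereocentres, each drawn with a defined configuration. The level is B3LYP-D3(BJ)/def2-SVP in the gas phase, for geometries and harmonic frequencies too; in this class two molecules become one; a reaction energy here is the product side's energy less the reactant side's, taken between the separate, relaxed molecules of the two sides. This step's reaction energy: -38.5 kcal/mol in electronic energy, -33.4 kcal/mol with zero-point energy; the correction is +5.1 kcal/mol. Every vibration keeps some energy even at absolute zero, its zero-point energy; where two molecules join, part of their translation and rotation turns into new vibrations, which add to the product side's zero-point energy. Leaving the class aside and counting all 22,029 computed steps in which two molecules become one, none larger than 28 non-hydrogen atoms, the correction has a median of +4.5 kcal/mol, and four in five lie between +3.4 kcal/mol and +5.6 kcal/mol; so a step of no known class is estimated by its electronic reaction energy plus 4.5 kcal/mol, with 1.1 kcal/mol as the margin. That count is mostly of cycloadditions, though, and a whole class of any kind can lie outside its margin. The 383 steps counted for this class have their median correction at +4.8 kcal/mol, and four in five of the corrections lie between +4.2 kcal/mol and +5.2 kcal/mol; the step told here stands inside that range. On a further step of the class the estimate of the reaction energy with zero-point energy is its electronic reaction energy plus 4.8 kcal/mol, give or take 0.6 kcal/mol (how far that range reaches from its median); the margins told here describe the correction's spread, not the reaction energy's accuracy. Worked on this step, the rule by the count of molecules gives -34.0 kcal/mol; computed: -33.4 kcal/mol; 0.6 kcal/mol apart, inside the count's margin of 1.1 kcal/mol. By the class's median, -38.5 kcal/mol plus 4.8 kcal/mol, the estimate for this step is -33.7 kcal/mol: a gap of 0.3 kcal/mol to the computed -33.4 kcal/mol, inside the class's margin of 0.6 kcal/mol; on this step the class's rule is the closer of the two.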